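`C[Si](C)(C)[N:3]=[N+:7]=[N-:9].c1coc(C[C:8]#[CH:6])n1`

How much of the barrier of this ring closure hangs on the one group that sits on N3? The reaction as drawn is `C[Si](C)(C)[N:3]=[N+:7]=[N-:9].c1coc(C[C:8]#[CH:6])n1>>C[Si](C)(C)[n:3]1[n:7][n:9][cH:6][c:8]1Cc1ncco1`. The azide `C[Si](C)(C)[N:3]=[N+:7]=[N-:9]` meets the alkyne `[CH:6]#[C:8]Cc1ncco1`; N3 bonds to C8, N9 bonds to C6, and the ring of `C[Si](C)(C)[n:3]1[n:7][n:9][cH:6][c:8]1Cc1ncco1` closes. The second reaction starts from the azide `N#CC[N:3]=[N+:7]=[N-:9]` and the same alkyne. One group differs: trimethylsilyl in the first, cyanomethyl in the second. It stands directly on N3, an atom that gains a bond, while C6 and C8 carry the same substituents in both reactions.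

A sceptic wants three things settled before saying anything about that group. Does the barrier move at all when the group is exchanged? Which of the two new bonds differs between the members, if either does? And does the end of the step differ too?

Before any energy can be trusted, its footing has to be plain: the level is ωB97M-V/def2-TZVP//B3LYP-D3(BJ)/def2-SVP in the gas phase, the energies are given in electronic energy and a barrier is counted from the separated molecules, unless something else is named. On that footing, what does the exchange do? Going from the cyanomethyl member to the trimethylsilyl member raises the barrier in electronic energy above the separated molecules at ωB97M-V/def2-TZVP//B3LYP-D3(BJ)/def2-SVP in the gas phase by 4.1 kcal/mol, from 15.4 kcal/mol to 19.5 kcal/mol.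

A pair of barriers still leaves the structures open. The answer on what differs has to come from the transition states themselves, and for those a definition is needed as well: the bond orders are of Wiberg's kind, in the IAO basis and the charges are IAO charges, at B3LYP-D3(BJ)/def2-SVP. Where on the path does each saddle point stand? The transition state is early in both members. And how evenly do the two new bonds form in each? N9-C6 and N3-C8 are about equally far along at the transition state of the trimethylsilyl member, and at the transition state of the cyanomethyl member, N9-C6 and N3-C8 are about equally far along.

The bond to inspect next is N3-C8, the one that N3 itself forms. The two members are about the same in the N3-C8 distance, the charge on C8 and the charge on C6, all at the transition state. That leaves N9-C6, formed at the terminal nitrogen, with N7 between it and N3. N9-C6 at the transition state of the trimethylsilyl member, 2.08 Å, is shorter than that bond at the transition state of the cyanomethyl member, 2.15 Å. Inside each transition state the two distances can be set side by side as well: N9-C6 at the transition state of the trimethylsilyl member, 2.08 Å, is shorter than N3-C8, 2.20 Å, and N3-C8 at the transition state of the cyanomethyl member, 2.22 Å, is longer than N9-C6, 2.15 Å.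

What charge sits on the nitrogen atoms that form the bonds? The charge on N3 at the transition state of the cyanomethyl member, -0.22 e, is more positive than that at the transition state of the trimethylsilyl member, -0.45 e. At the terminal nitrogen, the charge on N9 at the transition state of the trimethylsilyl member, -0.18 e, is more negative than that at the transition state of the cyanomethyl member, -0.13 e.

One question remains: where does each step end? The reaction energy in electronic energy between the separate, relaxed molecules of the two sides at ωB97M-V/def2-TZVP//B3LYP-D3(BJ)/def2-SVP in the gas phase for the trimethylsilyl member, -69.8 kcal/mol, is higher than that for the cyanomethyl member, -77.6 kcal/mol.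

And the barrier beside the N9-C6 distance at the transition state, how do the two go in this pair?

In this pair the lower barrier in electronic energy above the separated molecules at ωB97M-V/def2-TZVP//B3LYP-D3(BJ)/def2-SVP in the gas phase goes with the longer N9-C6 distance at the transition state.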